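Where do the frontier orbitals of the two molecules lie? Here partner A is `[CH:1]#[C:2]Cc1ccc(C(C)=O)cc1`, which bears C1 and C2, and partner B is `C[S:3][OH:4]`, which bears S3, O4 and H4. For the first of these the calculation places the HOMO of partner A at -6.9 eV at B3LYP-D3(BJ)/def2-SVP and the LUMO of partner A at -1.7 eV at B3LYP-D3(BJ)/def2-SVP. The second has the HOMO of partner B at -6.1 eV at B3LYP-D3(BJ)/def2-SVP and the LUMO of partner B at -0.1 eV at B3LYP-D3(BJ)/def2-SVP. Which pairing of a filled orbital with an empty one lies closer in energy? The gap from the HOMO of partner B to the LUMO of partner A at B3LYP-D3(BJ)/def2-SVP, 4.4 eV, is smaller than the gap from the HOMO of partner A to the LUMO of partner B at B3LYP-D3(BJ)/def2-SVP, 6.8 eV.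

Now the drawn structures: `CC(=O)c1ccc(C[C:2]#[CH:1])cc1.C[S:3][OH:4]>>CC(=O)c1ccc(C/[CH:2]=[CH:1]/[S@:3](C)=[O:4])cc1`. The step drawn here, read from left to right, is a syn addition of a sulfenic acid to an alkyne over five centres, giving the vinyl sulfoxide. Reading the drawing, two bonds form, C2-H4 and C1-S3, and O4-H4 breaks. C1 is the end carbon of the triple bond and keeps its own hydrogen. C2 carries the methylene link to the benzene ring, and the acetyl group stands para to that link. S3 carries a methyl group and O4, and H4 sits on O4. The triple bond between C1 and C2 is drawn as a double bond in the product, and so is the single bond between S3 and O4.

This leaves several open questions. What do the three bonds look like at the saddle point? Does H4 leave O4 and reach C2 in one motion? Which partner gives electrons?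

The calculation locates a saddle point with a single imaginary frequency of 879i cm-1. Its structure has lengths of 1.46 Å for C2-H4 and 2.35 Å for C1-S3 and 1.16 Å for O4-H4 at the transition state. For comparison, the ends of the path have O4-H4 at 0.98 Å at the reactant end of the path, C2-H4 at 1.10 Å at the product end of the path and C1-S3 at 1.81 Å.

Bond orders are Wiberg bond orders in the IAO basis and charges are IAO charges, at B3LYP-D3(BJ)/def2-SVP. How far has each bond come? C2-H4 has covered 37% of the way to its product bond order at the transition state; C1-S3 has covered 47% of the way to its product bond order; O4-H4 has covered 38% of the way to its product bond order. The three forming and breaking bonds have made 40% of their change in bond order on average, with a synchronicity of 0.92 at the transition state. Where does this point lie between the two ends? The saddle point is central, and the path has a single stage.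

What about the moving hydrogen? Along the path O4-H4 and C2-H4 change together, and O4-H4 and C2-H4 are about equally far along at the transition state. The motion at the saddle point tells the same atoms apart: C2-H4 makes up 56% of the stretching of the three forming and breaking bonds in the imaginary mode, O4-H4 makes up 43% of the stretching of the three forming and breaking bonds in the imaginary mode and C1-S3 makes up 1% of the stretching of the three forming and breaking bonds in the imaginary mode.

As for the electrons, partner B has given up 0.18 e of charge at the transition state, and partner A has taken up 0.18 e of charge at the transition state.

How high is the climb, and how much hangs on the method? What follows is electronic energy at ωB97M-V/def2-TZVP on geometries from B3LYP-D3(BJ)/def2-SVP in the gas phase wherever nothing else is named, with each barrier counted from the complex of the two partners. In the calculation, level after level on the same structures (the saddle point and the minima on both sides, from B3LYP-D3(BJ)/def2-SVP), the barrier in electronic energy above the complex of the two partners in the gas phase reads 19.8 kcal/mol at B3LYP-D3(BJ)/def2-SVP, 20.3 kcal/mol at B3LYP/6-31G(d), 20.4 kcal/mol at B3LYP-D3(BJ)/6-31G(d), 26.2 kcal/mol at ωB97X-D/6-311+G(d,p) and 22.8 kcal/mol at ωB97M-V/def2-TZVP. What does a continuum medium do to this height? Here the barrier, counted from the complex of the two partners, moves by 0.6 kcal/mol, which counts as about the same, on the way from the gas phase into the SMD (solvation model based on density) continuum model of acetonitrile, at B3LYP-D3(BJ)/def2-SVP, in electronic energy.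

Where does the step end? The path arrives at a reaction energy in electronic energy between the minima at the two ends of the path at ωB97M-V/def2-TZVP//B3LYP-D3(BJ)/def2-SVP in the gas phase that comes to -23.9 kcal/mol.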